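Question: follow the ring closure between `C=[N+]([O-])C(C)(C)C` and `C#CC` along its computed path, and say where the transition state lies, what its barrier is, and at what points of the path the two new bonds change.

At the reactant end the two partners are separate molecules and every bond is as drawn. In `CC(C)(C)[N+:1](=[CH2:8])[O-:2]` the nitrogen N1 bears a tert-butyl group, carries a formal positive charge, is doubly bonded to the methylene carbon C8 and singly bonded to O2, which holds the formal negative charge. In `C[C:4]#[CH:9]` the carbon C4 bears a methyl group and is triply bonded to the terminal carbon C9, which bears one hydrogen. The product `CC(C)(C)[N:1]1[CH2:8][C:4](C)=[CH:9][O:2]1` is a ring of five atoms, N1, C8, C4, C9 and O2.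

Reading the two sides against each other gives the list of changes. C8-C4 forms, and O2-C9 forms. C8-N1 drops to a single bond, and the formal charges on N1 and O2 are gone in the product. The triple bond C4-C9 is drawn as a double bond in the ring. The methyl group remains on C4, so in the product it is placed next to the methylene carbon C8, while the hydrogen-bearing C9 is joined to oxygen. At the transition state the reacting atoms form a ring of five atoms.

Three questions are open. Does the path run through an intermediate? Where on it does the transition state lie, and how high? At which point does each of the two new bonds reach the middle of its change?

Two conventions are needed for the walk along the path: by bond order is meant the Wiberg bond order in the IAO basis, and what follows is electronic energy at B3LYP-D3(BJ)/def2-SVP in the gas phase wherever nothing else is named, with each barrier counted from the complex of the two partners.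

Start with the two gaps that have to close, from C8 to C4 and from O2 to C9. In the calculation, at 2% of the stretch of the path in which the bonds change the electronic energy at B3LYP-D3(BJ)/def2-SVP in the gas phase is 8.9 kcal/mol above the complex of the two partners, with C8-C4 at 2.65 Å (bond order 0.06), O2-C9 at 2.44 Å (0.07).

The next thing to look for is any stop between this point and the ring. On that, the path runs in one stage.

Now the top of the profile. On the position of the saddle point, the transition state lies at 39% of the stretch of the path in which the bonds change, and judged by how far the bond changes have come, the transition state is early. The geometry there is worth a look at the same two gaps: at 39% of the stretch of the path in which the bonds change the electronic energy at B3LYP-D3(BJ)/def2-SVP in the gas phase is 18.4 kcal/mol above the complex of the two partners, with C8-C4 at 2.16 Å (bond order 0.36), O2-C9 at 2.10 Å (0.33). The computed height is an 18.4 kcal/mol barrier in electronic energy above the complex of the two partners at B3LYP-D3(BJ)/def2-SVP in the gas phase. On the same geometries, a second functional yields a 21.5 kcal/mol barrier in electronic energy above the complex of the two partners at ωB97M-V/def2-TZVP//B3LYP-D3(BJ)/def2-SVP in the gas phase.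

Beyond the saddle point the question is how each new bond proceeds. For the carbon-carbon bond, C8-C4 reaches half of its change at 48% of the stretch of the path in which the bonds change. For the bond to oxygen, O2-C9 reaches half of its change at 55% of that stretch.

What remains is the product end, where the two contacts are to be looked at as bonds of the ring: at 98% of the stretch of the path in which the bonds change the electronic energy at B3LYP-D3(BJ)/def2-SVP in the gas phase is 30.1 kcal/mol below the complex of the two partners, with C8-C4 at 1.54 Å (bond order 0.97), O2-C9 at 1.45 Å (0.99).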